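Groups first, reading the left side of `C=[C:3]([O:9]C)[CH:6]=[C:4](N)N>>C=[C:3]=[CH:6][C:4](N)(N)[O:9]C`: C3 carries the methoxy oxygen O9 and a methylene end, C4 carries two amino groups, and C6, with its one hydrogen, stands between those two carbons. Sorted by what happens to the bonds, this step stands with steps that start from one molecule, from two public data sets, recomputed alike, in which likewise a carbon-oxygen bond forms, a carbon-oxygen bond breaks, a carbon-carbon single bond becomes a double bond and a carbon-carbon double bond becomes a single bond. The class takes in which changing bonds share an atom and leaves out all else in a structure; in size the members go up to 10 non-hydrogen atoms. The reactant `C=[C:3]([CH:6]=[C:4](N)N)[O:9]C` is an open-chain diene, neutral as drawn: one carbon-carbon double bond runs from the methylene end to C3, the other joins C6 and C4. O9 is an ether oxygen, bonded to C3 on one side and to a methyl group on the other. The methoxy group is the part that shifts, from one end of the three-carbon stretch C3, C6, C4 to the other. C4-O9 forms and C3-O9 breaks. C4-C6 drops to a single bond, and C3-C6 rises to a double bond. At the saddle point the reacting atoms C3, C6, C4 and O9 form a ring of four atoms. New in the product `C=[C:3]=[CH:6][C:4](N)(N)[O:9]C` is an allene unit: C3 is double-bonded to both the methylene carbon and C6, and C4 is a saturated carbon bearing O9, two amino groups and C6. Gas phase, electronic energies, barriers from the minimum at the reactant end of the path; the geometries come from B3LYP-D3(BJ)/def2-SVP. The barrier of this step: 69.8 kcal/mol at M06-2X/def2-TZVP; 64.9 kcal/mol at ωB97M-V/def2-TZVP; the move, -4.9 kcal/mol. Over 302 steps of the class, computed alike, that change has a median of -3.6 kcal/mol; its middle eight tenths run from -4.7 kcal/mol to -2.9 kcal/mol: this step lies under the lower end of that span. What carries over to a next step computed alike is the barrier at M06-2X/def2-TZVP plus the class's median, with an allowance of 1.1 kcal/mol, as an estimate of the barrier at ωB97M-V/def2-TZVP: of the steps counted, eight of ten or more bear that out. Taken as it is, this step's barrier at M06-2X/def2-TZVP misses the one at ωB97M-V/def2-TZVP by 4.9 kcal/mol; the sum with the median, 66.2 kcal/mol, is 1.3 kcal/mol off, outside the allowance. This step is one of the 302 steps counted.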